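In `C[C:7](C)=[N+:9](CC#N)[B-:8](F)(F)[CH2:4][CH:6]=[CH2:2]>>C[C:7](C)([CH2:2][CH:6]=[CH2:4])[N:9](CC#N)[B:8](F)F`, the bond C2-C7 has to be made and the bond C4-B8 broken. The step drawn here, read from left to right, is a transfer of the allyl group from boron to the imine carbon within the adduct of an allylborane with an imine, over a ring of six, giving an aminoborane. The reactant `[CH2:2]=[CH:6][CH2:4][B-:8](F)(F)[N+:9](CC#N)=[C:7](C)C` carries a formal negative charge on B8 and a formal positive charge on N9. B8 bears two fluorines, the methylene carbon C4 and N9, four neighbours in all. C4 is joined to the methine carbon C6, and C6 is joined to the terminal methylene carbon C2 by a double bond. N9 is joined to C7 by a double bond and also bears a cyanomethyl group, while C7 carries two methyl groups. Along the step, C2-C6 drops to a single bond and C6-C4 rises to a double bond, which makes C4 the terminal methylene carbon of the product. N9-C7 drops to a single bond, and C7 then has the two methyl groups, N9 and C2 as neighbours. The product `[CH2:4]=[CH:6][CH2:2][C:7](C)(C)[N:9](CC#N)[B:8](F)F` carries no formal charge, and B8 has three neighbours: the two fluorines and N9. The ring of six at the saddle point is a chair, with C2, C6, C4, B8, N9 and C7 as its atoms. Each barrier stands above the reactant at its lowest located minimum; barriers are told in electronic energy, at B3LYP-D3(BJ)/def2-SVP; a solvent model enters by single points alone, on the geometries optimised in the gas phase. The barrier of this step is 8.3 kcal/mol in the gas phase, 11.1 kcal/mol in a conductor-like polarizable continuum model of acetonitrile; the shift with the change of medium is +2.8 kcal/mol. Looking at all 81 counted steps of this class, the median shift of the barrier is +2.1 kcal/mol; eight of ten lie between +0.9 kcal/mol and +3.2 kcal/mol; this step is one of the counted; it lies within that span. For a further step that belongs to this class, the class's rule gives that step's barrier in the conductor-like model of acetonitrile as the one in the gas phase plus 2.1 kcal/mol, in most cases within 1.2 kcal/mol (so far does the span reach from its median); that margin is on the change of medium alone; with 1.2 kcal/mol of margin on 2.1 kcal/mol, eight cases of ten share the sign of the shift, while its size runs from +0.9 kcal/mol to +3.2 kcal/mol. Taking this step as the case, 8.3 kcal/mol plus 2.1 kcal/mol is 10.4 kcal/mol; computed in the conductor-like model of acetonitrile, the barrier is 11.1 kcal/mol, a distance of 0.7 kcal/mol, inside the margin; without the 2.1 kcal/mol of the rule the gap is 2.8 kcal/mol.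

How often such an estimate holds was counted on some computed cases of the class; for further cases it may hold less often.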